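`CC(C)(C)/[N:8]=[C:1](\C)[O:7][C:4](C)=O`

A tert-butyl group sits on N8 and a methyl group on C1, while C4 carries a methyl group and a carbonyl oxygen of its own: `CC(C)(C)/[N:8]=[C:1](\C)[O:7][C:4](C)=O>>CC(C)(C)[N:8]([C:4](C)=O)[C:1](C)=[O:7]`. The step drawn here, read from left to right, is a Mumm rearrangement.

What is the reactant? C1 has three neighbours: its methyl group, O7 through a single bond and N8 through a double bond. O7 is the link to an acetyl group, whose carbonyl carbon is C4. N8 has two bonded partners, C1 and the central carbon of the tert-butyl group. The molecule is an open chain, and no ring is drawn anywhere in it.

Does anything else take part? No atom is drawn with a formal charge, and the step has one molecule on each side, built from the same atoms. No second reagent is drawn.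

Which bonds change? Four bonds between the labelled atoms are involved. N8-C4 forms as a new bond, and O7-C4 breaks. C1-O7 rises to a double bond, and C1-N8 drops to a single bond. The acetyl group passes from O7 to N8 as a unit, with its methyl group and its carbonyl oxygen untouched.

What is new in the product? N8 now bears three carbon groups: the tert-butyl group, C1 and C4. O7 is now a carbonyl oxygen on C1. The product is an imide, with two acetyl groups on one nitrogen.

The geometries come from B3LYP-D3(BJ)/def2-SVP; the barriers, electronic energies in the gas phase, count from the reactant at its lowest located minimum. 16.0 kcal/mol at B3LYP-D3(BJ)/def2-SVP, 17.8 kcal/mol at ωB97M-V/def2-TZVP: this step's barrier moves by +1.8 kcal/mol between the two. In its class, 39 steps computed alike, the same change comes to +1.9 kcal/mol in the median and to between +0.8 kcal/mol and +2.7 kcal/mol in eight of ten: this step lies inside that span. The barrier at B3LYP-D3(BJ)/def2-SVP with the class's median added came within 1.1 kcal/mol of the barrier at ωB97M-V/def2-TZVP in eight of ten or more of these steps: allow for as much on a next step of the class. For this step too the sum came within the allowance: 17.9 kcal/mol, 0.1 kcal/mol from its barrier at ωB97M-V/def2-TZVP.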